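The question is how high the barrier of the step `C[C:1](=[CH2:2])/[CH:3]=[CH:6]/COC/[CH:7]=[CH:9]/F>>C[C:1]1=[CH:3][C@@H:6]2COC[C@@H:7]2[C@@H:9](F)[CH2:2]1` is, and what its transition state looks like.

Seeing the structures, the forecaster reasoned that C2, C1, C3 and C6 would serve as the diene and that C7 and C9 would serve as the dienophile. The step drawn here, read from left to right, is an intramolecular Diels-Alder reaction. C1 carries the methyl group and C9 carries the fluorine, and a tether of a methylene, the ether oxygen and a second methylene runs from C6 to C7. Two bonds form, C2-C9 and C6-C7. C1-C3 rises to a double bond, while C2-C1, C3-C6 and C9-C7 drop to single bonds. The product `CC1=C[C@@H]2COC[C@@H]2[C@@H](F)C1` holds a five-membered ring with the oxygen in it, fused to a six-membered carbocycle with one double bond.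

The forecaster judged that neither partner was strongly activated. It reasoned that the methyl group would do little for the diene, and that the fluorine would only slightly polarise the alkene. It expected a barrier in the usual range for unactivated partners. The forecaster thought that bringing the short tether into a ring should add to that barrier, and that the electronics should take nothing much off it.

The two forming bonds were expected to differ. The forecaster argued that the tether should hold C6 and C7 close. It expected C6-C7 to be the shorter forming bond at the saddle point. The forecaster reasoned that the fluorine should make C9 a somewhat poorer partner than C7, and that C2-C9 should trail as the longer bond.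

The position of the saddle point was the last thing to estimate. The forecaster reasoned that forming sigma bonds at the cost of pi bonds should release much energy. It concluded that the saddle point should resemble the reactant, and that its position should be early.

Now to the calculation. The setting, unless another is named: enthalpy, ωB97M-V/def2-TZVP//B3LYP-D3(BJ)/def2-SVP, the gas phase, with a barrier measured from the reactant at its lowest located minimum. For the climb, the calculation gives a barrier that comes to 28.9 kcal/mol in enthalpy above the reactant at its lowest located minimum at ωB97M-V/def2-TZVP//B3LYP-D3(BJ)/def2-SVP in the gas phase. The blind forecast of 25.5 kcal/mol for the barrier in enthalpy above the reactant at its lowest located minimum at ωB97M-V/def2-TZVP//B3LYP-D3(BJ)/def2-SVP in the gas phase lies 3.4 kcal/mol under the calculated value. Across the whole step, the computed result is a reaction energy that comes to -41.9 kcal/mol in enthalpy between the reactant and the product, each at its lowest located minimum at ωB97M-V/def2-TZVP//B3LYP-D3(BJ)/def2-SVP in the gas phase.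

The saddle point has a single imaginary frequency of 525i cm-1, and the path has a single stage. Of the stretching of the two forming bonds in the imaginary mode, C2-C9 makes up 61%.

The optimised structure has C2-C9 at 2.21 Å at the transition state. The forecast of 2.40 Å for C2-C9 is 0.19 Å longer than the calculated value. The second forming bond stands at C6-C7 at 2.28 Å. The forecast of 2.12 Å for C6-C7 is 0.16 Å shorter than the calculated value. The forecast that C6-C7 would be the shorter forming bond does not hold: C2-C9 is slightly shorter. The finished bonds have C2-C9 at 1.52 Å at the product end of the path and C6-C7 at 1.55 Å.

What remains is how far the bonds have come at the saddle point. The bond orders are of Wiberg's kind, in the IAO basis and the charges are IAO charges, at B3LYP-D3(BJ)/def2-SVP. The bond order of C2-C9 at the transition state, 0.36, and that of C6-C7, 0.32, are about the same. Along the diene unit stand a C2-C1 bond order of 1.48 at the transition state, a C1-C3 bond order of 1.35 and a C3-C6 bond order of 1.50. The dienophile bond shows a C9-C7 bond order of 1.49. C2-C9 and C6-C7 are about equally far along at the transition state, and on average the two forming bonds stand at 34% of their change in bond order at the transition state. The blind forecast that the transition state would be early holds: this is an early transition state.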